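Which bonds change in the step `O=[C:6]1[O:1][C@H:8]2[CH:2]=[CH:10][C@:4]1(C(F)(F)F)[C:11](Br)=[CH:9]2>>O=[C:6]=[O:1].FC(F)(F)[c:4]1[cH:10][cH:2][cH:8][cH:9][c:11]1Br`, and how large is its barrier?

In the reactant, the bridgehead C4 bears the trifluoromethyl group and is bonded to the carbonyl carbon C6 and to C11, which bears the bromine. The other bridgehead, C8, bears one hydrogen and is bonded to the ring oxygen O1. The step drawn here, read from left to right, is a retro-Diels-Alder loss of carbon dioxide from the bicyclic adduct of a 2-pyrone and an alkyne.

Three bridges of two atoms each join C4 and C8: C6 with O1, C10 with C2, and C11 with C9. The carbon pairs C10 and C2, and C11 and C9, are each drawn with a double bond. Two bonds break, C4-C6 and C8-O1, and the bridge of C6 and O1 departs as carbon dioxide, in which O1-C6 rises to a double bond. The six carbons C4, C10, C2, C8, C9 and C11 now make up a benzene ring. In it, C4-C10, C4-C11, C2-C8 and C8-C9 gain double-bond character, while C10-C2 and C11-C9, drawn double in the reactant, become ring bonds. C4 now bears the trifluoromethyl group as its only substituent, and C8 bears only its hydrogen.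

The two barriers told here count from the reactant at its lowest located minimum; in this class one molecule passes through the saddle point; all at B3LYP-D3(BJ)/def2-SVP in the gas phase, the geometries and harmonic frequencies too. Zero-point energy is what a molecule's vibrations keep at absolute zero; a barrier takes in its change from starting point to saddle point. With zero-point energy the barrier of this step reads 12.7 kcal/mol, in electronic energy 14.5 kcal/mol: they differ by the correction, -1.8 kcal/mol. Four in five of 356 counted steps of the class show a correction from -1.9 kcal/mol to -1.5 kcal/mol, median -1.7 kcal/mol; this step's correction lies inside that range. To estimate a further step of this class, take 1.7 kcal/mol off its electronic barrier and expect to be within 0.2 kcal/mol, as for at least four in five counted steps. What the median correction gives here, 12.8 kcal/mol, misses the computed 12.7 kcal/mol by 0.1 kcal/mol: inside the margin.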